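`CCOC(=O)[C:3]1=[C:1](C(=O)OC)[CH2:9][S:8](=O)(=O)[CH2:2]1`

An ethyl ester group sits on C3 and a methyl ester group on C1, the two carbons joined by the ring double bond of the reactant in `CCOC(=O)[C:3]1=[C:1](C(=O)OC)[CH2:9][S:8](=O)(=O)[CH2:2]1>>CCOC(=O)[C:3]([C:1](C(=O)OC)=[CH2:9])=[CH2:2].O=[S:8]=O`. As drawn, from left to right, this step is a cheletropic loss of sulfur dioxide from a 3-sulfolene to a diene.

The reactant `CCOC(=O)[C:3]1=[C:1](C(=O)OC)[CH2:9][S:8](=O)(=O)[CH2:2]1` is a five-membered ring of four carbons and one sulfur. Going round it from the sulfur, the ring atoms are S8, C2, C3, C1 and C9, and C9 closes back onto S8. S8 carries two oxygen atoms, each doubly bonded to it, and its two remaining bonds go to the ring carbons C2 and C9. These two carbons are methylene groups, each with two hydrogens, and each stands next to one ester-bearing carbon of the double bond: C2 next to C3, C9 next to C1. C1 and C3 carry no hydrogen; the neighbours of each are an ester carbon, its partner across the double bond and one methylene carbon. As drawn, the two halves of the ring differ in one place only, the ethyl group of the ester on C3 against the methyl group of the ester on C1.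

Two bonds break, C9-S8 and C2-S8, and no bond forms between atoms that were unbonded. Three carbon-carbon bonds change their order: C9-C1 rises to a double bond, C3-C2 rises to a double bond, and C1-C3 drops to a single bond. No bond to hydrogen changes, and the ester groups keep all their bonds as drawn. The diene `[CH2:9]=[C:1]([C:3](=[CH2:2])C(=O)OCC)C(=O)OC` is an open chain with methylene ends at C2 and C9, and each ester group now stands on an inner carbon of that chain. S8 leaves with its two oxygen atoms as sulfur dioxide, `O=S=O`.

Both barriers count from the reactant at its lowest located minimum, at B3LYP-D3(BJ)/def2-SVP, with geometries and harmonic frequencies of that level, as an ideal gas at 298.15 K and 1 atm; in this class one molecule passes through the saddle point. A Gibbs free energy of activation adds to the electronic barrier the changes in zero-point energy, thermal enthalpy and, times minus the temperature, entropy. A correction of -3.0 kcal/mol leads from 21.2 kcal/mol in electronic energy to 18.2 kcal/mol in free energy. By itself the entropy term is -1.3 kcal/mol: on one molecule's way to the saddle point, translation and nearly all rotation stay as they were. 488 reactions of the class are counted: their median correction is -2.6 kcal/mol, and four of five run from -3.3 kcal/mol to -1.8 kcal/mol; here it lies inside that range. For a further reaction of the class: its electronic barrier less 2.6 kcal/mol, margin 0.8 kcal/mol: enough in at least four of five counted reactions. Here: 21.2 kcal/mol less 2.6 kcal/mol leaves 18.6 kcal/mol, against 18.2 kcal/mol computed: 0.4 kcal/mol apart, inside the margin. This step's electronic barrier is better taken from ωB97M-V/def2-TZVP, which on the same geometries gives 35.1 kcal/mol.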